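Two barrier values for one saddle point of a ring compound that loses dihydrogen: how far apart do they lie, and what margin do I keep on a like step?

Start from the drawing, `C[CH2:1][N:6]1[C@H](CO)[CH2:5]1>>C[CH-:1][N+:6]1=[CH:5][C@H]1CO.[H][H]`: the groups at the reacting atoms are an ethyl group and a ring methylene, both on nitrogen N6. The class of this step gathers steps that start from one molecule, drawn from two public data sets and recomputed at one level, in each of which, as here, a hydrogen-hydrogen bond forms, two carbon-hydrogen bonds break and a carbon-nitrogen single bond becomes a double bond. The sorting looks at the changing bonds and at which of them share an atom, at nothing beyond in the molecule; the members hold up to 7 non-hydrogen atoms. The reactant `C[CH2:1][N:6]1[CH2:5][C@H]1CO` is a three-membered ring of N6, C5 and a ring carbon that carries the hydroxymethyl group at its stereocentre; N6 also bears the ethyl group. C1 is the methylene carbon of that ethyl group, joined to N6, to the methyl carbon and to two hydrogens, of which H1 is the one that leaves. C5 is the ring methylene, joined to N6 and to the substituted ring carbon, with H5 as one of its two hydrogens. N6 has three bonds to carbon and no formal charge. H1 and H5 stand on different carbons, each one bond from N6. The C1-H1 bond breaks, the C5-H5 bond breaks, and the new H1-H5 bond forms in the departing dihydrogen. In the drawn product `C[CH-:1][N+:6]1=[CH:5][C@H]1CO`, N6 carries a positive formal charge and a double bond to C5 inside the ring, C5 has one hydrogen, and C1 carries a negative formal charge with one hydrogen and the methyl group.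

Measured from the minimum at the reactant end of the path, the two barriers share one level, B3LYP-D3(BJ)/def2-SVP, which also gave geometries and harmonic frequencies; the gas counts as ideal, 1 atm, 298.15 K; in this class one molecule passes through the saddle point. Three terms lead from the electronic barrier to the free energy of activation: zero-point energy, thermal enthalpy, and minus the temperature times the entropy, each as a change. This step's barrier is 84.0 kcal/mol in electronic energy and 76.9 kcal/mol in free energy: a correction of -7.1 kcal/mol. Taken alone the entropy term amounts to -0.5 kcal/mol; with one molecule, translation is kept and rotation nearly so, and what changes is vibration. 40 steps of the class are counted: their median correction is -5.8 kcal/mol, and four of five run from -6.7 kcal/mol to -4.6 kcal/mol; this step's correction lies under that range. To estimate a further step of this class, take 5.8 kcal/mol off its electronic barrier and expect to be within 1.2 kcal/mol, as for at least four in five counted steps. Applied here the rule yields 78.2 kcal/mol, the calculation 76.9 kcal/mol; that leaves 1.3 kcal/mol, which is outside the margin. On the same geometries the more reliable ωB97M-V/def2-TZVP gives this step an electronic barrier of 92.3 kcal/mol.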